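In `C(=O)(c1ccc(CN2CCN(CC2)C)cc1)N(c1[c:7]c(/C=C/c2cnc3[nH]c(cc3c2)C(=O)OC)c(C)cc1)C[CH:5]=[CH2:2]>>O=C(c1[nH]c2c(c1)cc(/C=C/c1[c:7]3[C@@H:5]([CH2:2])CN(c3ccc1C)C(=O)c1ccc(CN3CCN(CC3)C)cc1)cn2)OC`, C7 is the radical carbon of the benzene ring, flanked by the ring carbon that carries the amide nitrogen and by the ring carbon that carries the alkenyl link to the fused two-ring system. The same nitrogen bears an aroyl group and an allyl group. In that allyl group, the internal carbon C5 is double-bonded to the terminal methylene carbon C2. C5-C7 forms, and C2-C5 turns into a single bond, which places the unpaired electron on C2 in the product.

The reaction is a five-membered ring closure by an aryl radical onto an allyl group.

From the structures one would expect a highly reactive aryl radical with a localised orbital. Trading the pi bond for a strong bond to an aryl carbon should release much energy, so the transition state should be early. The forecaster reasoned that the tether should keep the alkene close. It thought that the amide nitrogen's preference for planarity would resist the needed twist, and it judged that this would add to the barrier of an intermolecular addition. The forecaster assumed that the remote groups would have no effect. Because the transition state should be early, the forming bond should remain long, well beyond a normal single bond. The forecaster argued that the ring would keep it from being much longer.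

The optimised transition state has C5-C7 of length 2.27 Å in the transition structure and C2-C5 measuring 1.35 Å at the saddle. The comparison is completed by C2-C5 measuring 1.33 Å at the reactant end, C5-C7 measuring 1.53 Å at the path's end and C2-C5 measuring 1.48 Å at the end of the path. On the forming bond, the blind forecast of 2.32 Å for C5-C7 at the saddle point was 0.05 Å too long.

How high is the step? For the energies, barriers count from the starting minimum, in gas-phase electronic energy.

The origin of geometries and energies is OrbMol v2, a neural network potential.

The calculation gives a barrier of 2.8 kcal/mol. The blind guess of 6.0 kcal/mol for the barrier turned out 3.2 kcal/mol too high. For the step as a whole, the computed result is a -31.6 kcal/mol reaction energy from the first minimum to the last. The path was traced from one initial conformer. The potential approximates ωB97M-V/def2-TZVPD.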